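Start at the reactant end of the path, where no bond has begun to change: `FC(F)(F)[C@@H:6]1[CH:3]=[CH:5][CH:8]=[CH:9]1>>FC(F)(F)[C:6]1=[CH:3][CH:5]=[CH:8][CH2:9]1`.

As drawn, from left to right, this step is a [1,5]-sigmatropic hydrogen shift.

The reactant is a five-membered carbon ring with two double bonds. Going round it from the saturated carbon, the atoms run C6, C3, C5, C8, C9 and back to C6. The double bonds are C3-C5 and C8-C9, joined through the single bond C5-C8. C6 is the one saturated ring atom. It carries H6 and a trifluoromethyl group, the lone substituent on the ring. C3, C5, C8 and C9 each carry one hydrogen of their own.

Now the reacting atoms. H6 starts on C6 and ends on C9, and C9 is a ring neighbour of C6. H6-C9 forms. H6-C6 breaks. Those are the only two bonds that form or break; the other four changes are in bond order. C6-C3 rises to a double bond. C5-C8 rises to a double bond. C3-C5 drops to a single bond. C8-C9 drops to a single bond.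

Bookkeeping, atom by atom, for my own later use: C6 swaps its bond to H6 for a second bond to C3. C5 swaps its second bond to C3 for a second bond to C8. C9 swaps its second bond to C8 for the bond to H6.

What the step bears at the reacting atoms: the trifluoromethyl group is on C6, the carbon that gives up H6, and it stays there. C9, which receives H6, carries one hydrogen and no other group. C3, C5 and C8 have nothing beyond their hydrogens, and each keeps its hydrogen.

At the product end, the ring is still five-membered with two double bonds, now C6-C3 and C5-C8, joined through the single bond C3-C5. C9 has become the saturated ring atom, a methylene carbon holding the former H6 and its original hydrogen. C6 now has no hydrogen and holds the trifluoromethyl group on a double-bonded carbon.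

Where on the path do the two bonds to H6 stand at the saddle point, and where does this step stand among its like?

Counted from the minimum at the reactant end of the path, the energies are electronic, at B3LYP-D3(BJ)/def2-SVP in the gas phase; how far a bond has come is measured by the share made of its change in Wiberg bond order from end to end of the path. The barrier comes to 27.1 kcal/mol, the reaction energy to -2.3 kcal/mol. The saddle point has H6-C9 at 1.32 Å (bond order 0.43) and H6-C6 at 1.32 Å (bond order 0.43). 50%: so far, on the mean, the two forming and breaking bonds have come at the saddle point; over 508 steps of the class, computed alike, the median is 49%, and the middle eight tenths run from 47% to 51%: this step lies at the upper edge of that span, within a point of its end. Halved at the median of their reaction energies, -3.4 kcal/mol, these steps show a median of 49% at the saddle points of the half with the lower reaction energies and of 50% in the other half: within a point of each other: in this class the two halves do not part; this step is of the half with the higher reaction energies. Three classes computed alike, in the order of their median reaction energies, each with that median and with the median of how far the bonds have come at its saddle points: 78 steps of the kind a Diels-Alder reaction with an alkyne as the dienophile: -54.9 kcal/mol, 29%; 97 steps of the kind a transfer of two hydrogens from an amine borane to a carbonyl group: -15.3 kcal/mol, 38%; this step's own class, 508 steps: -3.4 kcal/mol, 49%. Eight of ten or more of the steps of this step's class keep within 2 points of its median; allow for as much on a next step of the class.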